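Let us put the step on the board and read it slowly: `CC[C+]([CH:2]=[CH2:4])[C:5](F)=[CH2:6]>>CCC1=[C:5](F)[CH2:6][CH2:4][CH+:2]1`. C4 and C6 are the two methylene ends, each with its two hydrogens and no other group. One atom in from those ends, C5 carries a fluorine and C2 carries a single hydrogen. Between C2 and C5 stands the carbon drawn with the formal positive charge, and that carbon also carries the ethyl group.

As drawn, from left to right, this step is a 4 pi electrocyclic ring closure of a pentadienyl cation.

Now we do the bookkeeping on the bonds. C4-C6 is the one new bond. C4-C2 drops to a single bond, and C5-C6 drops to a single bond. The product as drawn holds a five-membered ring. In that ring, the double bond joins C5 to the carbon with the ethyl group, and the formal positive charge stands on C2.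

That leaves us with open questions. How close are C4 and C6 at the transition state? How far have the two drawn double bonds changed by then? What happens to the charge on the two methylene ends? And how high is the climb?

We need one convention for the bonds and charges: bond orders are Wiberg bond orders in the IAO basis and charges are IAO charges, at B3LYP-D3(BJ)/def2-SVP. For the ring-forming contact, the optimised structure has C4-C6 measuring 2.34 Å at the transition state and a bond order of 0.34 for C4-C6. Put as progress, C4-C6 has covered 29% of the way to its product bond order. For the two drawn double bonds, the calculation has a bond order of 1.47 for C4-C2 and a bond order of 1.46 for C5-C6.

Next we look at the methylene ends. On C4 we find a charge of -0.13 e on C4 at the reactant end of the path and then a charge of -0.14 e on C4 at the transition state. On C6 we find a charge of -0.19 e on C6 at the reactant end of the path and then a charge of -0.21 e on C6 at the transition state.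

Where does this point lie between the two ends? This is an early transition state, and the path has a single stage.

Now we turn to the energies, and we fix their convention here: energies are given in electronic energy at M06-2X/def2-TZVP//B3LYP-D3(BJ)/def2-SVP in the gas phase, unless something else is named, and a barrier is counted from the minimum at the reactant end of the path. For the climb, our calculation has a barrier in electronic energy above the minimum at the reactant end of the path at M06-2X/def2-TZVP//B3LYP-D3(BJ)/def2-SVP in the gas phase that comes to 7.2 kcal/mol. Beyond that point the ring is complete, with C4-C6 measuring 1.53 Å at the product end of the path. The step ends with a reaction energy in electronic energy between the minima at the two ends of the path at M06-2X/def2-TZVP//B3LYP-D3(BJ)/def2-SVP in the gas phase that comes to -30.9 kcal/mol.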